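`CS(=O)(=O)[N:5]=[N+:8]=[N-:6].Brc1ccc(C[C:1]#[CH:4])cc1>>CS(=O)(=O)[n:5]1[n:8][n:6][cH:4][c:1]1Cc1ccc(Br)cc1`

`CS(=O)(=O)[N:5]=[N+:8]=[N-:6].CC(C)(C)OC[C:1]#[CH:4]>>CC(C)(C)OC[c:1]1[n:5](S(C)(=O)=O)[n:8][n:6][cH:4]1`

The two reactions drawn here belong to one class: read from left to right, each is a 1,3-dipolar cycloaddition of an azide to an alkyne.

Single change between the 4-bromophenyl member and the tert-butoxy member: the group on the methylene carbon of the alkyne. The 4-bromophenyl member has a benzene ring there, attached through a ring carbon, with bromine on the opposite ring carbon. The tert-butoxy member has an ether oxygen there, and that oxygen carries a tertiary carbon with three methyl groups.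

The azide is the same molecule in each reaction: methanesulfonyl azide, with a methyl group on the sulfonyl sulfur and a chain of three nitrogens on that sulfur. N5 is the nitrogen attached to sulfur, N8 is the central one with the formal plus charge, and N6 is the terminal one with the formal minus charge. The alkyne is terminal in each: C4 carries the hydrogen, and C1 carries the methylene carbon.

Two bonds form in each reaction, N5-C1 and N6-C4, and no bond breaks as drawn. C1-C4, a triple bond in the alkyne, and N8-N6 both end up in the new ring.

The changed group stands on neither reacting carbon: one carbon lies between it and C1, and two lie between it and C4.

Each product is a five-membered triazole ring, running N5, N8, N6, C4, C1. The methanesulfonyl group stays on N5, C4 has its hydrogen, and C1, next to N5, has the methylene carbon with the changed group.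

The two barriers have the same kind of zero: the separated molecules; electronic energy and the level B3LYP-D3(BJ)/def2-SVP apply to every barrier here; which barrier is the lower is said only for gaps over 1.0 kcal/mol; one set of geometries, from the gas phase, serves both media.

The 4-bromophenyl member's barrier stands at 7.1 kcal/mol and the tert-butoxy member's at 6.0 kcal/mol in the gas phase: the tert-butoxy member has the lower barrier, by 1.1 kcal/mol.

In a conductor-like polarizable continuum model of acetonitrile the barrier is 10.9 kcal/mol for the 4-bromophenyl member and 9.8 kcal/mol for the tert-butoxy member, a gap of 1.1 kcal/mol with the tert-butoxy member as the lower.

Set against the gas phase, the conductor-like model of acetonitrile moves the 4-bromophenyl member's barrier by +3.8 kcal/mol and the tert-butoxy member's by +3.8 kcal/mol: taken as the tert-butoxy member's barrier less the 4-bromophenyl member's, the gap is -1.1 kcal/mol before the change and after, the same to the tenth.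

With 420 pairs of 327 reactions of this class counted, barriers move by 2.0 kcal/mol in the median, gaps by 0.3 kcal/mol, each taken without its sign; in eight of ten pairs the gap moves by 0.8 kcal/mol at most; among the 226 pairs with a called gap in the gas phase the order is the same in the conductor-like model of acetonitrile for 185, the other way round for none and too close to call for 41; this pair is among those counted.

Turning to a further pair of the class, the gap in the gas phase carries over to the conductor-like model of acetonitrile as it is, within 0.8 kcal/mol in eight cases of ten; a barrier by itself moves by 2.0 kcal/mol in the median, at least twice as far as a gap (0.3 kcal/mol); how true the continuum model is lies outside these numbers.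

Here the gap moves by 0.0 kcal/mol, which is within the allowance of 0.8 kcal/mol; the tert-butoxy member has the lower barrier in the gas phase and in the conductor-like model of acetonitrile alike: the order holds.

How often such an estimate holds was counted on some computed cases of the class; for further cases it may hold less often.

With the geometries unchanged, a better level, ωB97M-V/def2-TZVP, gives gas-phase barriers of 14.9 kcal/mol for the 4-bromophenyl member and 16.6 kcal/mol for the tert-butoxy member. By those values the 4-bromophenyl member has the lower barrier, the reverse of the order found above. In acetonitrile, by the same solvent shifts as above, they become 18.7 kcal/mol for the 4-bromophenyl member and 20.4 kcal/mol for the tert-butoxy member, so there the 4-bromophenyl member has the lower barrier, the reverse of the order found above.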